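Question: for the ring opening of `Cc1coc(N)c1` to `CC(=C=CN)C=O`, how high is the barrier at each of the levels applied to the optimised saddle point?

Answer. The bonds to be made and broken come from the labelled reaction, `C[c:1]1[cH:4][o:6][c:8](N)[cH:5]1>>C[C:1]([CH:4]=[O:6])=[C:5]=[CH:8]N`. C8-H5 forms. C5-H5 breaks. O6-C8 breaks. The hydrogen H5 therefore moves from C5 to its neighbour C8, the carbon that carries the amino group, and in the same step C8 is cut loose from the ring oxygen O6. The starting material is a ring of five atoms, made up of C1, C4, O6, C8 and C5, with a methyl group on C1. In the product this ring is open. O6 stays on C4, and C4-O6 rises to a double bond, which gives the aldehyde group. C1-C4 drops to a single bond. C1-C5 rises to a double bond, and C5 then stands in the middle of two cumulated double bonds, joined to C1 on one side and to C8 on the other. At the saddle point the reacting atoms form a ring of six atoms.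

The saddle point and the minima on both sides of it were optimised at B3LYP-D3(BJ)/def2-SVP in the gas phase; each other level is a single point on those geometries. What is open is this: how high is the barrier at the geometry's own level, what does each of the other levels give for it, and by how much does each of them differ from the geometry's own?

An energy needs its convention, and here the level is B3LYP-D3(BJ)/def2-SVP in the gas phase and the energies are given in electronic energy, unless something else is named; a barrier is counted from the minimum at the reactant end of the path.

Now the barriers. According to the calculation, the barrier in electronic energy above the minimum at the reactant end of the path in the gas phase, always with the saddle point and the minima on both sides as optimised at B3LYP-D3(BJ)/def2-SVP, comes to 74.6 kcal/mol at B3LYP-D3(BJ)/def2-SVP, 74.6 kcal/mol at B3LYP/def2-SVP, 73.4 kcal/mol at M06-2X/def2-TZVP and 70.5 kcal/mol at ωB97M-V/def2-TZVP.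

The reaction energies take the same order of levels. At the geometry's own level the step has a reaction energy in electronic energy between the minima at the two ends of the path at B3LYP-D3(BJ)/def2-SVP in the gas phase that comes to 33.1 kcal/mol. Next comes a reaction energy in electronic energy between the minima at the two ends of the path at B3LYP/def2-SVP//B3LYP-D3(BJ)/def2-SVP in the gas phase that comes to 32.5 kcal/mol. The third value is a reaction energy in electronic energy between the minima at the two ends of the path at M06-2X/def2-TZVP//B3LYP-D3(BJ)/def2-SVP in the gas phase that comes to 35.2 kcal/mol. The fourth is a reaction energy in electronic energy between the minima at the two ends of the path at ωB97M-V/def2-TZVP//B3LYP-D3(BJ)/def2-SVP in the gas phase that comes to 34.6 kcal/mol.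

There remain the shifts of the barrier against the geometry's own level, in the same order. Set against B3LYP-D3(BJ)/def2-SVP, B3LYP/def2-SVP//B3LYP-D3(BJ)/def2-SVP moves the barrier, counted from the minimum at the reactant end of the path, by 0.0 kcal/mol, which counts as about the same, both in electronic energy in the gas phase. Set against B3LYP-D3(BJ)/def2-SVP, M06-2X/def2-TZVP//B3LYP-D3(BJ)/def2-SVP lowers the barrier, counted from the minimum at the reactant end of the path, by 1.2 kcal/mol, both in electronic energy in the gas phase. Set against B3LYP-D3(BJ)/def2-SVP, ωB97M-V/def2-TZVP//B3LYP-D3(BJ)/def2-SVP lowers the barrier, counted from the minimum at the reactant end of the path, by 4.1 kcal/mol, both in electronic energy in the gas phase.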